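`C1CC12[CH:4]=[CH:5][CH:1]=[CH:3]2.C[C:9](C1CC1)=[S:6]`

The ring of six atoms in which the bonds change runs through C4, C5, C1, C3, S6 and C9, and the reaction as drawn is `C1CC12[CH:4]=[CH:5][CH:1]=[CH:3]2.C[C:9](C1CC1)=[S:6]>>C[C@@:9]1(C2CC2)[C@@H:4]2C3(CC3)[C@@H:3]([CH:1]=[CH:5]2)[S:6]1`. As drawn, from left to right, this step is a hetero-Diels-Alder reaction of a diene with a thiocarbonyl compound.

The diene, `[CH:5]1=[CH:4]C2([CH:3]=[CH:1]1)CC2`, is a five-membered carbocycle with two double bonds, and its remaining ring carbon is a spiro centre shared with a cyclopropane ring. In the labelled drawing, C4-C5 and C1-C3 are its double bonds, joined through the single bond C5-C1, and C4 and C3 are the two ends of the diene. The partner, `C[C:9](=[S:6])C1CC1`, is a thioketone: C9 is the thiocarbonyl carbon, double-bonded to S6, and it carries a methyl group and a cyclopropyl group. The product, `C[C@:9]1(C2CC2)[S:6][C@@H:3]2[CH:1]=[CH:5][C@H:4]1C21CC1`, is one bicyclic molecule. Two bonds are new in it: C4-C9 forms between one end of the diene and the thiocarbonyl carbon, and C3-S6 forms between the other end and the sulfur. No bond is lost outright. C9-S6 drops to a single bond, C4-C5 drops to a single bond and C1-C3 drops to a single bond, while C5-C1 rises to a double bond. In the product, the spiro carbon is a one-atom bridge between C4 and C3, and S6 and C9 make up a two-atom bridge between the same two carbons.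

The class is one in which two molecules become one; each reaction energy is the difference between the separate, relaxed molecules of the two sides: what the product side has, less what the reactant side has; geometries, harmonic frequencies and energies are all computed at B3LYP-D3(BJ)/def2-SVP in the gas phase. This step's reaction energy is -20.6 kcal/mol in electronic energy and -17.1 kcal/mol with zero-point energy: a correction of +3.5 kcal/mol. Every vibration keeps some energy even at absolute zero, its zero-point energy, and the correction is the change of that energy; one molecule made from two has more vibrations than the two had together. Over 30,156 computed steps of every class in which two molecules become one (up to 28 non-hydrogen atoms), the median correction is +4.5 kcal/mol, four in five from +3.4 kcal/mol to +5.6 kcal/mol; where no class is known, the rule by the count of molecules serves: add 4.5 kcal/mol to the electronic reaction energy and keep a margin of 1.1 kcal/mol. That count is mostly of cycloadditions, though, and a whole class of any kind can lie outside its margin. +3.9 kcal/mol is the median correction of 160 counted steps of this one class; four in five of them lie from +3.1 kcal/mol to +4.7 kcal/mol; the step told here stands inside that range. Knowing the class sharpens the estimate: add 3.9 kcal/mol to the electronic reaction energy of a further step to reach the one with zero-point energy, margin 0.8 kcal/mol, and at least four in five of the counted corrections lie that near the median; both margins are on the correction between the two kinds of energy, neither on the level's own error. For this step the count of molecules alone leads to -16.1 kcal/mol, the calculation to -17.1 kcal/mol: a gap of 1.0 kcal/mol, inside the count's margin of 1.1 kcal/mol. With the class known, -20.6 kcal/mol plus 3.9 kcal/mol comes to -16.7 kcal/mol, which leaves 0.4 kcal/mol to the computed -17.1 kcal/mol, inside the class's margin of 0.8 kcal/mol; here the class's rule comes nearer.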